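The forecaster thought of a donor and an acceptor the moment the two structures came into view. The reaction as drawn is `CS/[CH:1]=[CH:4]/[CH:8]=[CH2:6].CN(C)C(=O)[C:9]#[CH:7]>>CS[C@@H:1]1[CH:4]=[CH:8][CH2:6][CH:7]=[C:9]1C(=O)N(C)C`.

What must change can be read off the drawing. Two bonds form, C6-C7 and C1-C9, and a six-membered ring closes. C4-C1 drops to a single bond, C6-C8 drops to a single bond, C7-C9 drops from a triple to a double bond, and C8-C4 gains double-bond character. C1 keeps the methylthio group in the ring, and C9 carries the dimethylamide group next to it.

How would those groups shape the two new bonds? The methylthio group should act as the donor, and the dimethylamide group should pull density from the alkyne. The forecaster expected the largest orbital coefficient at the remote terminus C6. It reasoned that the terminal alkyne carbon C7 should be the most electrophilic site. The bond between those two carbons should therefore be well advanced at the transition state. The forecaster expected the link between the sulfur-bearing carbon and the amide-bearing carbon to be the longer one, with C1-C9 trailing C6-C7.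

How high would the climb be? The forecaster thought an alkyne should be somewhat less reactive than a comparable alkene. It judged that the amide and the donor should together lower the barrier. A tertiary amide would be a milder acceptor than an ester or an aldehyde, and the methylthio donor would be moderate. The forecaster inferred a barrier figure from that balance.

And the look of the transition state? The forecaster expected a strongly exothermic step and reasoned that the transition state should be early.

As drawn, from left to right, this step is a Diels-Alder reaction with an alkyne as the dienophile.

Turning an acyl group about its bond to the alkyne carbon can give more than one saddle point, and only one of them is given here, so its barrier is not shown to be the lowest; a check of eight reactions of amide, aldehyde, trifluoromethyl ketone and diester alkynes (b3lyp-d3bj with def2-svp, up to five starts each) found two to four, the two lowest about the same in height on six, close on two.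

Partner A is `[CH2:6]=[CH:8]/[CH:4]=[CH:1]/SC`, which bears C1, C4, C6 and C8, and partner B is `[CH:7]#[C:9]C(=O)N(C)C`, which bears C7 and C9.

The bond between the two end carbons comes up for inspection now. The optimised structure has C6-C7 at 2.06 Å at the transition state. The forecast of 2.15 Å for C6-C7 turned out 0.09 Å too long, which counts as a hit.

The other forming bond is next. The saddle point holds C1-C9 at 2.63 Å. The forecast of 2.45 Å for C1-C9 turned out 0.18 Å too short.

Where do these distances end up? The path closes with C6-C7 at 1.50 Å at the product end of the path and C1-C9 at 1.51 Å.

The next question needs a scale. Charges are IAO charges and bond orders are Wiberg bond orders in the IAO basis, at B3LYP-D3(BJ)/def2-SVP. How far have the two forming bonds come? The structure carries a bond order of 0.42 for C6-C7 at the transition state and a bond order of 0.17 for C1-C9. C6-C7 has covered 40% of the way to its product bond order, and C1-C9 has covered 16% of the way to its product bond order. On average the two forming bonds stand at 28% of their change in bond order. The blind forecast that the transition state would be early holds: this is an early transition state.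

What of the bonds inside the partners? In partner A the structure shows a bond order of 1.53 for C4-C1 at the transition state and a bond order of 1.34 for C8-C4, beside a bond order of 1.47 for C6-C8. In partner B the alkyne unit shows a bond order of 2.43 for C7-C9.

How many stages does the path take? The path has a single stage, and along the path C1-C9 lags behind C6-C7.

Which frontier pairing stands closer? Partner A has the HOMO of partner A at -5.6 eV at B3LYP-D3(BJ)/def2-SVP, and partner B has the LUMO of partner B at -0.9 eV at B3LYP-D3(BJ)/def2-SVP. The gap from the HOMO of partner A to the LUMO of partner B at B3LYP-D3(BJ)/def2-SVP, 4.7 eV, is smaller than the gap from the HOMO of partner B to the LUMO of partner A at B3LYP-D3(BJ)/def2-SVP, 5.9 eV.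

The energies come next. Here the level is ωB97M-V/def2-TZVP//B3LYP-D3(BJ)/def2-SVP in the gas phase, energies are told in electronic energy with zero-point energy and a barrier is measured from the separated molecules, save where something else is named. What does reshaping the two partners cost? Partner A needs 13.7 kcal/mol of electronic energy to distort partner A into its transition-state shape at B3LYP-D3(BJ)/def2-SVP in the gas phase. Partner B needs 11.2 kcal/mol of electronic energy to distort partner B into its transition-state shape at B3LYP-D3(BJ)/def2-SVP in the gas phase. The contact of the pair brings an electronic interaction energy of -18.3 kcal/mol between the two distorted partners at the transition state at B3LYP-D3(BJ)/def2-SVP in the gas phase.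

What is the energy of the whole step? The calculation finds a reaction energy that comes to -60.8 kcal/mol in electronic energy with zero-point energy between the separate, relaxed molecules of the two sides at ωB97M-V/def2-TZVP//B3LYP-D3(BJ)/def2-SVP in the gas phase.

And how high is the climb? One figure is a barrier that comes to 6.7 kcal/mol in electronic energy above the separated molecules at B3LYP-D3(BJ)/def2-SVP in the gas phase. The last figure is a barrier that comes to 16.7 kcal/mol in electronic energy with zero-point energy above the separated molecules at ωB97M-V/def2-TZVP//B3LYP-D3(BJ)/def2-SVP in the gas phase. The blind forecast of 20.0 kcal/mol for the barrier in electronic energy with zero-point energy above the separated molecules at ωB97M-V/def2-TZVP//B3LYP-D3(BJ)/def2-SVP in the gas phase turned out 3.3 kcal/mol too high.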